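Which bonds change in `C[CH:5]([NH2:8])[CH2:4][C:6]#N>>C[CH:5]=[CH2:4].N#[C:6][NH2:8]`, and how high is the barrier of this step?

The steps of one class all share one pattern of changing bonds between the same elements; in this step a carbon-nitrogen bond forms, a carbon-carbon bond breaks, a carbon-nitrogen bond breaks and a carbon-carbon single bond becomes a double bond; the members are steps that start from one molecule, taken from two public data sets and computed anew. The sorting looks at the changing bonds and at which of them share an atom, at nothing beyond in the molecule; the members hold up to 10 non-hydrogen atoms.

N8-C6 has to form, C4-C6 and C5-N8 have to break, and C5-C4 rises to a double bond. Now look at where these atoms stand in the reactant, a single open-chain molecule. Its carbon chain runs from a methyl group through C5 and C4 to C6. C5 bears the methyl group, one hydrogen and the amino group, whose nitrogen is N8. C4 is a methylene group between C5 and C6. C6 is the carbon of the cyano group, and the nitrogen triply bonded to it bears no label. In the drawn reactant, N8 and C6 are linked only through C5 and C4, three bonds apart. At the saddle point the reacting atoms C5, C4, C6 and N8 form a ring of four atoms. One molecule gives two. The hydrocarbon product is propene, in which C5 now bears the methyl group, one hydrogen and a double bond to C4, and C4 bears two hydrogens. The other product is cyanamide, in which C6 now bears the amino group of N8 in place of C4.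

Measured from the minimum at the reactant end of the path, the two barriers share one level, B3LYP-D3(BJ)/def2-SVP, which also gave geometries and harmonic frequencies; the gas counts as ideal, 1 atm, 298.15 K; in this class one molecule passes through the saddle point. To the electronic barrier are added the changes in zero-point energy and thermal enthalpy and the entropy term, which is minus the temperature times the change in entropy. In electronic energy the barrier is 74.1 kcal/mol, in free energy 71.8 kcal/mol: this step's correction comes to -2.3 kcal/mol. -1.9 kcal/mol is the median correction over 387 of the class's steps, and -3.4 kcal/mol to -0.8 kcal/mol holds four in five of them; the step told here lies inside that range. An estimate for a further step of the class: its electronic barrier with 1.9 kcal/mol taken off, give or take 1.5 kcal/mol; at least four counted steps in five bear that out. 74.1 kcal/mol less 1.9 kcal/mol leaves 72.2 kcal/mol; computed: 71.8 kcal/mol; the gap, 0.4 kcal/mol, lies inside the margin.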